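Which bonds have to be made, and which broken? Take the labels in `O=c1o[cH:9][cH:4][cH:6][c:8]1F.c1ccc([C:5]#[CH:7])nc1>>O=C1O[C@H:9]2[CH:4]=[CH:6][C@:8]1(F)[CH:7]=[C:5]2c1ccccn1` and look for atoms that are apart on the left and joined on the right: you find C8-C7 and C9-C5.

The step drawn here, read from left to right, is a Diels-Alder reaction of a 2-pyrone with an alkyne.

What are you looking at on the left? One molecule is the pyrone, a six-membered ring of five carbons and one oxygen, with a carbonyl group on a carbon beside that oxygen. C9 is the carbon on the other side of the ring oxygen, and it carries one hydrogen. C8 is the carbon on the other side of the carbonyl carbon, and it carries the fluorine. C4 and C6 stand between C9 and C8, each with one hydrogen. The partner is a terminal alkyne: C7 carries a hydrogen, and C5 carries a pyridine ring, attached through the ring carbon beside the nitrogen.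

Does anything break? As drawn, no atom leaves its partner. C4-C9 drops to a single bond, C8-C6 drops to a single bond, and C6-C4 rises to a double bond. C7-C5, triple in the alkyne, is a double bond on the right.

And the product? It is bicyclic, with C9 and C8 as bridgeheads and three bridges of two atoms between them: C4 and C6, C5 and C7, and the ring oxygen with the carbonyl carbon. C9 holds the oxygen, a hydrogen, C4 and C5, while C8 holds the fluorine, the carbonyl carbon, C6 and C7. The pyridine ring stands on C5, bonded to C9, and the hydrogen on C7, bonded to C8.

By reaction energy is meant the difference between the separate, relaxed molecules of the two sides; both levels are run on one set of geometries, from B3LYP-D3(BJ)/def2-SVP; the comparison is of electronic energies in the gas phase. From B3LYP-D3(BJ)/def2-SVP to ωB97M-V/def2-TZVP this step's reaction energy goes from -42.6 kcal/mol to -44.4 kcal/mol: a shift of -1.8 kcal/mol. Over 389 counted steps of this class, the median shift is -2.1 kcal/mol, with eight of ten between -3.2 kcal/mol and -1.2 kcal/mol; this step is among those counted and lies inside that span. For a further step of this class, its reaction energy at B3LYP-D3(BJ)/def2-SVP less 2.1 kcal/mol stands for the one at ωB97M-V/def2-TZVP, usually to within 1.1 kcal/mol, as far as that span reaches from the median; it is the shift's spread that the margin measures: how near either level comes to the true value is another matter. Worked on this step, -42.6 kcal/mol less 2.1 kcal/mol makes -44.7 kcal/mol; the calculation at ωB97M-V/def2-TZVP has -44.4 kcal/mol; 0.3 kcal/mol apart, inside the margin.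

How often such an estimate holds was counted on some computed cases of the class; for further cases it may hold less often.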